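Structures before anything else. I start from the drawing: `C[N-:5][N+:8]#[C:7]c1ccccc1.C[C:3]#[CH:6]>>C[n:5]1[n:8][c:7](-c2ccccc2)[c:3](C)[cH:6]1`. I take the left-hand molecule atom by atom. A methyl group sits on N5, and N5 carries the formal negative charge. N5 is bonded to N8, and N8 carries the formal positive charge. N8 is joined to C7 by a triple bond as drawn. C7 bears a phenyl ring. That is the left side done.

Now the right-hand molecule. C3 and C6 are joined by a triple bond as drawn. C3 bears a methyl group. C6 bears one hydrogen.

I compare both with the far side of the arrow. C7 is now bonded to C3. N5 is now bonded to C6. The chain of N5, N8 and C7 has N5 and C7 at its two ends, and these are the atoms that meet C6 and C3. Two bonds form, C7-C3 and N5-C6. The product holds a five-membered ring. Its atoms are N5, N8, C7, C3 and C6. C7-N8 and C3-C6 are both ring bonds there. The phenyl ring stays on C7, and the methyl groups stay on C3 and N5. That is all the drawing gives me.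

As drawn, from left to right, this step is a 1,3-dipolar cycloaddition of a nitrile imine to an alkyne.

Now I follow the path from the reactant end. The setting, unless another is named: electronic energy, B3LYP-D3(BJ)/def2-SVP, the gas phase, with a barrier measured from the complex of the two partners. Bond orders are Wiberg bond orders in the IAO basis. I watch two pairs of atoms, C7 with C3 and N5 with C6. The point at 3% of the stretch of the path in which the bonds change has an electronic energy at B3LYP-D3(BJ)/def2-SVP in the gas phase of 9.4 kcal/mol above the complex of the two partners, with 2.63 Å for C7-C3 (bond order 0.07), 2.55 Å for N5-C6 (0.08).

Where does the transition state lie? The transition state lies at 22% of the stretch of the path in which the bonds change.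

How high is the barrier? The climb comes out as a 12.1 kcal/mol barrier above the complex of the two partners, in electronic energy at B3LYP-D3(BJ)/def2-SVP in the gas phase. Beside it stands a 14.0 kcal/mol barrier above the complex of the two partners, in electronic energy at ωB97M-V/def2-TZVP//B3LYP-D3(BJ)/def2-SVP in the gas phase.

How far have the bond changes come at the transition state? Judged by how far the bond changes have come at the transition state, 16% on average (under 40% early, over 60% late), the transition state is early; the per cent of the stretch says where it lies on the way, which is another measure. The path has a single stage.

I read C7-C3 and N5-C6 once more. The point at 25% of the stretch of the path in which the bonds change has an electronic energy at B3LYP-D3(BJ)/def2-SVP in the gas phase of 12.0 kcal/mol above the complex of the two partners, with 2.35 Å for C7-C3 (bond order 0.24), 2.30 Å for N5-C6 (0.25).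

The point at 25% of that stretch is not the path's end: its energy stands 114.8 kcal/mol above the minimum at the product end of the path. The step comes out at a reaction energy of -102.8 kcal/mol between the minima at the two ends of the path, in electronic energy at B3LYP-D3(BJ)/def2-SVP in the gas phase.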